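Groups first, straight off the drawing `C[N:2]=[N+:4]=[N-:8].CCC(=O)/[CH:9]=[CH:5]\C>>CCC(=O)[C@H:9]1[N:2](C)[N:4]=[N:8][C@H:5]1C`: N2 carries a methyl group, C9 carries a hydrogen and a ketone carbonyl that ends in an ethyl group, and C5 carries a hydrogen and a methyl group.

The step drawn here, read from left to right, is a 1,3-dipolar cycloaddition of an azide to an alkene.

Left side, first molecule: methyl azide, a chain of three nitrogens, N2, N4 and N8, drawn with double bonds N2-N4 and N4-N8, a formal plus on N4 and a formal minus on N8. N8 is the end of the chain and is bonded to N4 alone. Second molecule: an open-chain enone, its double bond C9-C5 attached directly to the carbonyl carbon, with the carbonyl group and the methyl group cis across that bond as drawn.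

Right side: one neutral molecule, a triazoline, whose five-membered ring is made up of N2, N4, N8, C5 and C9. Two bonds form, N2-C9 and N8-C5. C9-C5 drops to a single bond, and N2-N4 drops to a single bond. The ring's one double bond lies between N4 and N8, and the formal charges are gone. N2 now has three single bonds, to the methyl carbon, N4 and C9. C9 and C5 are both drawn as stereocentres. No atom leaves either partner, and no two atoms bonded on the left end up apart on the right.

A reaction energy is the difference between the separate, relaxed molecules of the two sides; the energies are electronic, in the gas phase; the geometries come from B3LYP-D3(BJ)/def2-SVP and stay the same at both levels.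

This step's reaction energy is -25.6 kcal/mol at B3LYP-D3(BJ)/def2-SVP and -30.3 kcal/mol at ωB97M-V/def2-TZVP, a shift of -4.7 kcal/mol.

In this class, with 636 steps counted, shifts run from -3.9 kcal/mol to -1.6 kcal/mol in eight cases of ten, with a median of -2.8 kcal/mol; this step, one of those counted, lies under that span.

Given a further step of the class, the class's rule gives its reaction energy at ωB97M-V/def2-TZVP as the one at B3LYP-D3(BJ)/def2-SVP less 2.8 kcal/mol, with a margin of 1.2 kcal/mol, that span's farthest reach from its median; what the margin covers is the shift's spread among the counted steps, not the error of either level.

Applied to this step, the rule turns -25.6 kcal/mol into -28.4 kcal/mol (less 2.8 kcal/mol); at ωB97M-V/def2-TZVP the calculation gives -30.3 kcal/mol, 1.9 kcal/mol away, outside the margin.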